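State how high the barrier of the step `N#CC[C:5]1=[CH:4][C@H:3](c2ccccc2)[O:7][C:6](=O)[CH2:2]1>>N#CC[C:5](/[CH:4]=[CH:3]/c1ccccc1)=[CH2:2].O=[C:6]=[O:7]` is at each of five levels of theory on one set of optimised structures, and how far each number lies from the number at the level of those structures.

Two bonds have to break, C2-C6 and C3-O7, and both belong to the ring of six atoms C2, C5, C4, C3, O7 and C6. Between atoms that were apart, nothing new has to be made; the remaining changes lie in bonds already present. C2-C5 rises to a double bond, C4-C3 rises to a double bond and O7-C6 rises to a double bond, while C5-C4 drops to a single bond. C6 departs with O7 and its carbonyl oxygen as carbon dioxide. The chain of C2, C5, C4 and C3 stays behind, with the cyanomethyl group on C5 and the phenyl group on C3. In the reactant C3 is a stereocentre; in the product it is an alkene carbon.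

As drawn, from left to right, this step is a retro-hetero-Diels-Alder loss of carbon dioxide from a 3,6-dihydro-2-pyranone to a diene.

The saddle point and the minima on both sides were optimised at B3LYP-D3(BJ)/def2-SVP in the gas phase. Every other level here is a single point on those same structures. What barrier does each level give, how far does each lie from the starting number, and what is the energy of the whole step?

Barriers are counted from the reactant at its lowest located minimum; unless something else is named they are given in electronic energy, in the gas phase, at B3LYP-D3(BJ)/def2-SVP. The starting number is a barrier in electronic energy above the reactant at its lowest located minimum at B3LYP-D3(BJ)/def2-SVP in the gas phase that comes to 30.4 kcal/mol.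

The first single point gives a barrier in electronic energy above the reactant at its lowest located minimum at M06-2X/6-311+G(d,p)//B3LYP-D3(BJ)/def2-SVP in the gas phase that comes to 38.1 kcal/mol. On another basis set the calculation finds a barrier in electronic energy above the reactant at its lowest located minimum at M06-2X/def2-TZVP//B3LYP-D3(BJ)/def2-SVP in the gas phase that comes to 38.4 kcal/mol. The third single point brings a barrier in electronic energy above the reactant at its lowest located minimum at PBE0-D3(BJ)/def2-TZVP//B3LYP-D3(BJ)/def2-SVP in the gas phase that comes to 32.4 kcal/mol. The fourth brings a barrier in electronic energy above the reactant at its lowest located minimum at ωB97X-D/def2-TZVP//B3LYP-D3(BJ)/def2-SVP in the gas phase that comes to 35.2 kcal/mol.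

Now the energy of the whole step, carbon dioxide and the diene set against the ring. The starting level has a -2.2 kcal/mol reaction energy in electronic energy between the separate, relaxed molecules of the two sides at B3LYP-D3(BJ)/def2-SVP in the gas phase. The two next entries are a -0.9 kcal/mol reaction energy in electronic energy between the separate, relaxed molecules of the two sides at M06-2X/6-311+G(d,p)//B3LYP-D3(BJ)/def2-SVP in the gas phase and a -2.3 kcal/mol reaction energy in electronic energy between the separate, relaxed molecules of the two sides at M06-2X/def2-TZVP//B3LYP-D3(BJ)/def2-SVP in the gas phase. The remaining two are a -0.4 kcal/mol reaction energy in electronic energy between the separate, relaxed molecules of the two sides at PBE0-D3(BJ)/def2-TZVP//B3LYP-D3(BJ)/def2-SVP in the gas phase and a -3.7 kcal/mol reaction energy in electronic energy between the separate, relaxed molecules of the two sides at ωB97X-D/def2-TZVP//B3LYP-D3(BJ)/def2-SVP in the gas phase.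

That leaves the barriers, each single point in turn beside the starting number, in the same order as before. For the first single point, in electronic energy in the gas phase, the change from B3LYP-D3(BJ)/def2-SVP to M06-2X/6-311+G(d,p)//B3LYP-D3(BJ)/def2-SVP raises the barrier, counted from the reactant at its lowest located minimum, by 7.7 kcal/mol. For the second, in electronic energy in the gas phase, the change from B3LYP-D3(BJ)/def2-SVP to M06-2X/def2-TZVP//B3LYP-D3(BJ)/def2-SVP raises the barrier, counted from the reactant at its lowest located minimum, by 8.0 kcal/mol. For the third, in electronic energy in the gas phase, the change from B3LYP-D3(BJ)/def2-SVP to PBE0-D3(BJ)/def2-TZVP//B3LYP-D3(BJ)/def2-SVP raises the barrier, counted from the reactant at its lowest located minimum, by 2.0 kcal/mol. For the fourth, in electronic energy in the gas phase, the change from B3LYP-D3(BJ)/def2-SVP to ωB97X-D/def2-TZVP//B3LYP-D3(BJ)/def2-SVP raises the barrier, counted from the reactant at its lowest located minimum, by 4.8 kcal/mol.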